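Start with the drawing, `C/[C:8]([CH3:7])=[CH:6]/[CH:3]=[N:4]/C1CCC1>>C[C:8](=[CH2:7])/[CH:6]=[CH:3]\[NH:4]C1CCC1`, and look at what sits where. N4 carries the cyclobutyl group and is double bonded to C3. C3 is joined to C6, and C6 is double bonded to C8. C8 carries two methyl groups, and one of them is C7, which holds H7. What has to happen? H7-C7 breaks and H7-N4 forms. C7-C8 rises to a double bond, C8-C6 drops to a single bond, C6-C3 rises to a double bond and C3-N4 drops to a single bond.

The step drawn here, read from left to right, is a [1,5] sigmatropic shift of hydrogen from a methyl group, cis to the imine carbon and facing the lone pair of nitrogen, to the nitrogen of a 1-azadiene, giving a dienamine.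

What should the climb look like from the structures alone? The forecaster pictured a cyclic transition state with the hydrogen midway between C7 and N4. It reasoned that the cost of stretching H7-C7 this way should set the barrier. It reasoned that nitrogen should help somewhat with its strong new bond to hydrogen. It argued that the methyl group should be a poor hydrogen source and should keep the barrier from falling much.

And where should the step end? It reasoned that an imine should lie below its dienamine tautomer. It argued that trading a trisubstituted alkene for a disubstituted one would add cost, and that conjugation through the nitrogen lone pair would offset part of it. The forecaster expected the step to end uphill.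

Now to the calculation: what follows is electronic energy at ωB97M-V/def2-TZVP on geometries from B3LYP-D3(BJ)/def2-SVP in the gas phase, with each barrier counted from the reactant at its lowest located minimum, wherever nothing else is named.

How high is the saddle point? The calculation reaches a barrier that comes to 31.1 kcal/mol in electronic energy above the reactant at its lowest located minimum at ωB97M-V/def2-TZVP//B3LYP-D3(BJ)/def2-SVP in the gas phase. The blind forecast of 32.0 kcal/mol for the barrier in electronic energy above the reactant at its lowest located minimum at ωB97M-V/def2-TZVP//B3LYP-D3(BJ)/def2-SVP in the gas phase turned out 0.9 kcal/mol too high, which counts as a hit.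

But which barrier do you quote? Take the kinds of energy in turn. Zero-point energy comes first, and the step shows a barrier that comes to 28.3 kcal/mol in electronic energy with zero-point energy above the reactant at its lowest located minimum at ωB97M-V/def2-TZVP//B3LYP-D3(BJ)/def2-SVP in the gas phase. With enthalpy you have a barrier that comes to 27.6 kcal/mol in enthalpy above the reactant at its lowest located minimum at ωB97M-V/def2-TZVP//B3LYP-D3(BJ)/def2-SVP in the gas phase. Free energy brings a barrier that comes to 29.0 kcal/mol in free energy (harmonic, 1 atm) above the reactant at its lowest located minimum at ωB97M-V/def2-TZVP//B3LYP-D3(BJ)/def2-SVP in the gas phase. Treat the low modes after Grimme and you read a barrier that comes to 29.0 kcal/mol in free energy (low modes after Grimme, 1 atm) above the reactant at its lowest located minimum at ωB97M-V/def2-TZVP//B3LYP-D3(BJ)/def2-SVP in the gas phase.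

The standard state is the reference at which every species enters a free energy, a fixed pressure for a gas and a fixed molarity for a dissolved species. On the molar footing you get a barrier that comes to 29.0 kcal/mol in free energy (harmonic, 1 M) above the reactant at its lowest located minimum at ωB97M-V/def2-TZVP//B3LYP-D3(BJ)/def2-SVP in the gas phase. Grimme's low modes on that footing give a barrier that comes to 29.0 kcal/mol in free energy (low modes after Grimme, 1 M) above the reactant at its lowest located minimum at ωB97M-V/def2-TZVP//B3LYP-D3(BJ)/def2-SVP in the gas phase.

What about the method? Keep the geometries and vary the level: on the geometries optimised at B3LYP-D3(BJ)/def2-SVP, the saddle point's and those of the minima on both sides, the barrier in electronic energy above the reactant at its lowest located minimum in the gas phase comes to 26.9 kcal/mol at B3LYP-D3(BJ)/def2-SVP, 31.0 kcal/mol at B3LYP-D3(BJ)/6-31G(d), 30.9 kcal/mol at M06-2X/def2-TZVP, 27.8 kcal/mol at ωB97X-D/def2-SVP and 31.1 kcal/mol at ωB97M-V/def2-TZVP. Go through them one at a time. In electronic energy in the gas phase, the change from B3LYP-D3(BJ)/def2-SVP to B3LYP-D3(BJ)/6-31G(d)//B3LYP-D3(BJ)/def2-SVP raises the barrier, counted from the reactant at its lowest located minimum, by 4.1 kcal/mol. Next, in electronic energy in the gas phase, the change from B3LYP-D3(BJ)/def2-SVP to M06-2X/def2-TZVP//B3LYP-D3(BJ)/def2-SVP raises the barrier, counted from the reactant at its lowest located minimum, by 4.0 kcal/mol. Then, in electronic energy in the gas phase, the change from B3LYP-D3(BJ)/def2-SVP to ωB97X-D/def2-SVP//B3LYP-D3(BJ)/def2-SVP moves the barrier, counted from the reactant at its lowest located minimum, by 0.9 kcal/mol: the two values count as about the same.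

So where does the step lead? The path ends with a reaction energy that comes to 3.2 kcal/mol in electronic energy between the minima at the two ends of the path at ωB97M-V/def2-TZVP//B3LYP-D3(BJ)/def2-SVP in the gas phase. The step shows a reaction energy that comes to 3.0 kcal/mol in electronic energy between the minima at the two ends of the path at B3LYP-D3(BJ)/def2-SVP in the gas phase. The calculation adds a reaction energy that comes to 4.9 kcal/mol in electronic energy between the reactant and the product, each at its lowest located minimum at ωB97M-V/def2-TZVP//B3LYP-D3(BJ)/def2-SVP in the gas phase. The blind forecast of 6.0 kcal/mol for the reaction energy in electronic energy between the reactant and the product, each at its lowest located minimum at ωB97M-V/def2-TZVP//B3LYP-D3(BJ)/def2-SVP in the gas phase turned out 1.1 kcal/mol too high, which counts as a hit.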